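The forecaster's first thought on seeing `C[C:1]#[N+:6][CH2-:9].O=[N+]([O-])[C:3]1=[CH:4]CCCC1>>C[C:1]1=[N:6][CH2:9][C@H:4]2CCCC[C@@:3]12[N+](=O)[O-]` was that this pair should react readily. The step drawn here, read from left to right, is a 1,3-dipolar cycloaddition of a nitrile ylide to an alkene. Partner A is `[CH2-:9][N+:6]#[C:1]C`, which bears C1, N6 and C9, and partner B is `O=[N+]([O-])[C:3]1=[CH:4]CCCC1`, which bears C3 and C4.

Start with what the drawing gives. The methyl group sits on C1, N6 stands between C1 and C9, and C9 is the methylene end. Partner B carries its nitro group on C3, and C4 is the next ring carbon, with one hydrogen on it. The alkene lies in a six-membered ring. C1-C3 forms and C9-C4 forms, while C3-C4 drops to a single bond and C1-N6 drops from a triple to a double bond. The product holds a new five-membered ring fused to the six-membered one, and C3 ends up with no hydrogen.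

The forecaster reasoned that partner A would be rich in electrons and that the nitro group would leave the alkene poor in them. It thought that electrons should flow mainly from partner A into the alkene. With that pairing the barrier should be low. The forecaster argued that the ring carbon should resist closure, and that this would add to the barrier.

The lengths at the transition state were the next thing to estimate. The forecaster argued that C4 should take the attack since negative charge on C3 could spread into the nitro group. It reasoned that C9 should carry most of the negative charge of partner A. The forecaster expected C9-C4 to be the short contact at the transition state. It judged that C1-C3 should stay long there because C3 would be turning into a quaternary centre and C1 should stay nearly linear at first. The forecaster concluded that the transition state should come early because the ylide should be very reactive and the frontier orbital gap should be small.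

Now for what the calculation makes of this pair. Along the reaction path, the path runs in one stage. For the height of the climb, what follows is electronic energy at ωB97M-V/def2-TZVP on geometries from B3LYP-D3(BJ)/def2-SVP in the gas phase, with each barrier counted from the complex of the two partners, wherever nothing else is named. The calculation gives a 12.2 kcal/mol barrier in electronic energy above the complex of the two partners at ωB97M-V/def2-TZVP//B3LYP-D3(BJ)/def2-SVP in the gas phase. The blind forecast of 11.0 kcal/mol for the barrier in electronic energy above the complex of the two partners at ωB97M-V/def2-TZVP//B3LYP-D3(BJ)/def2-SVP in the gas phase lies 1.2 kcal/mol under the calculated value and counts as a hit. The step carries a reaction energy that comes to -67.7 kcal/mol in electronic energy between the minima at the two ends of the path at ωB97M-V/def2-TZVP//B3LYP-D3(BJ)/def2-SVP in the gas phase.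

The geometry comes next. The closed ring has a C1-C3 distance of 1.54 Å at the product end of the path and a C9-C4 distance of 1.55 Å. Stepping back along the path, one finds a C1-C3 distance of 2.54 Å at the transition state. The forecast of 2.70 Å for C1-C3 is 0.16 Å longer than the calculated value. The other new contact shows a C9-C4 distance of 2.48 Å. The forecast of 2.22 Å for C9-C4 is 0.26 Å shorter than the calculated value.

For the frontier orbitals, the calculation has the HOMO of partner A at -5.3 eV at B3LYP-D3(BJ)/def2-SVP and the LUMO of partner B at -2.3 eV at B3LYP-D3(BJ)/def2-SVP. The gap from the HOMO of partner B to the LUMO of partner A at B3LYP-D3(BJ)/def2-SVP, 7.5 eV, is larger than the gap from the HOMO of partner A to the LUMO of partner B at B3LYP-D3(BJ)/def2-SVP, 3.1 eV.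

That leaves the bonding at the top of the climb. In this account, by bond order is meant the Wiberg bond order in the IAO basis, by charge the IAO charge, at B3LYP-D3(BJ)/def2-SVP. On the charge between the two molecules, partner A has given up 0.22 e of charge at the transition state, and partner B has taken up 0.22 e of charge at the transition state. The new bonds show a bond order of 0.12 for C1-C3 at the transition state and a bond order of 0.24 for C9-C4. The bonds already present in the drawing show a bond order of 1.58 for C3-C4 and a bond order of 1.40 for C9-N6. C1-C3 stands at 13% of its change in bond order, and C9-C4 stands at 24% of its change in bond order. The two forming bonds have made 18% of their change in bond order on average. The same structure has a synchronicity of 0.69 at the transition state. The blind forecast that the transition state would be early holds: this is an early transition state.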